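`O[C:1]1=[CH:8]C[C:3](O)=[CH:6]N1`

The question is which bonds change in this step and what barrier the calculation gives it. Hydroxyl groups sit on C1 and C3, one hydrogen each sits on C6 and C8, the ring nitrogen lies next to C1 and C6, and a methylene carbon lies next to C3 and C8, in the reaction as drawn: `O[C:1]1=[CH:8]C[C:3](O)=[CH:6]N1>>O[C@:1]12N[C@H:6]1[C@@:3]1(O)C[C@@H:8]21`. The steps of one class all share one pattern of changing bonds between the same elements; in this step two carbon-carbon bonds form and two carbon-carbon double bonds become single bonds; the members are steps that start from one molecule, taken from a public data set and computed anew. Of a structure only the changing bonds, and which of them have an atom in common, decide on membership; 9 non-hydrogen atoms is the largest member's size. The reactant is a six-membered ring of five carbons and one nitrogen, and the nitrogen carries a hydrogen. Its two carbon-carbon double bonds are C1-C8 and C3-C6, each with a hydroxyl-bearing carbon at one end and a carbon with one hydrogen at the other. The new bond C1-C6 forms across the nitrogen and closes a three-membered ring with it. The new bond C3-C8 forms across the methylene carbon and closes a second three-membered ring. C1-C8 drops to a single bond, and C3-C6 drops to a single bond. In the product a new carbon ring runs through C1, C6, C3 and C8 and shares one edge with each three-membered ring. Each of these four atoms now bears three ring bonds and one further substituent: a hydroxyl group on C1 and C3, a hydrogen on C6 and C8. The geometries come from B3LYP-D3(BJ)/def2-SVP; the barriers, electronic energies in the gas phase, count from the minimum at the reactant end of the path. Between B3LYP/def2-SVP and B3LYP-D3(BJ)/def2-SVP this step's barrier moves by -0.2 kcal/mol: from 98.7 kcal/mol to 98.5 kcal/mol. The 53 steps of its class computed alike show -0.3 kcal/mol in the median for that change, eight of ten between -1.6 kcal/mol and +0.1 kcal/mol: this step lies inside that span. A small median move, -0.3 kcal/mol: the allowance is what to mind; for a next step computed alike expect the barrier at B3LYP-D3(BJ)/def2-SVP within 1.3 kcal/mol of its barrier at B3LYP/def2-SVP plus the class's median: it held in eight of ten or more of these steps. Left as it stands, this step's 98.7 kcal/mol at B3LYP/def2-SVP lies 0.2 kcal/mol from its barrier at B3LYP-D3(BJ)/def2-SVP; the class's median added gives a sum of 98.4 kcal/mol, 0.1 kcal/mol away: within the allowance. The 53 steps counted include this step.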